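In `CS(=O)(=O)[N:3]=[N+:8]=[N-:9]` the end nitrogen N3 carries a methylsulfonyl group, and the chain runs on through N8 to the other end nitrogen, N9, which carries no substituent. In `C/[CH:4]=[CH:2]\CO` each of the two doubly bonded carbons holds one hydrogen and one substituent: C4 bears a methyl group, and C2 bears a hydroxymethyl group.

Which atoms join up? The step as drawn is `CS(=O)(=O)[N:3]=[N+:8]=[N-:9].C/[CH:4]=[CH:2]\CO>>CS(=O)(=O)[N:3]1[N:8]=[N:9][C@@H:4](C)[C@H:2]1CO`. Two bonds form, N3-C2 and N9-C4, so the nitrogen with the methylsulfonyl group ends up on the carbon with the hydroxymethyl group, and N9 ends up on the carbon with the methyl group. N3-N8 drops to a single bond, and so does C2-C4. The step drawn here, read from left to right, is a 1,3-dipolar cycloaddition of an azide to an alkene. At the saddle point the reacting atoms form a ring of five atoms.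

On which structures do the energies stand? The saddle point and the minima on both sides were optimised at B3LYP-D3(BJ)/def2-SVP in the gas phase, and every other level named here is a single point on those geometries. The level is B3LYP-D3(BJ)/def2-SVP in the gas phase, the energies are given in electronic energy and a barrier is counted from the separated molecules, unless something else is named.

How high is the barrier at the geometry's own level? The calculation finds a barrier of 6.0 kcal/mol in electronic energy above the separated molecules at B3LYP-D3(BJ)/def2-SVP in the gas phase.

What do the other levels give on these same structures? With the functional of the geometry kept and the basis set changed, the same geometries give a barrier of 12.3 kcal/mol in electronic energy above the separated molecules at B3LYP-D3(BJ)/def2-TZVP//B3LYP-D3(BJ)/def2-SVP in the gas phase. A second functional on that basis set brings a barrier of 17.2 kcal/mol in electronic energy above the separated molecules at M06-2X/def2-TZVP//B3LYP-D3(BJ)/def2-SVP in the gas phase. A third functional on a third basis set brings a barrier of 13.2 kcal/mol in electronic energy above the separated molecules at ωB97X-D/6-311+G(d,p)//B3LYP-D3(BJ)/def2-SVP in the gas phase.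

What of the step as a whole, from the two separate molecules to the ring product? The levels are taken in the same order. The geometry's own level gives a reaction energy of -37.3 kcal/mol in electronic energy between the separate, relaxed molecules of the two sides at B3LYP-D3(BJ)/def2-SVP in the gas phase. Next comes a reaction energy of -27.8 kcal/mol in electronic energy between the separate, relaxed molecules of the two sides at B3LYP-D3(BJ)/def2-TZVP//B3LYP-D3(BJ)/def2-SVP in the gas phase. The second functional brings a reaction energy of -35.4 kcal/mol in electronic energy between the separate, relaxed molecules of the two sides at M06-2X/def2-TZVP//B3LYP-D3(BJ)/def2-SVP in the gas phase. The third functional brings a reaction energy of -39.7 kcal/mol in electronic energy between the separate, relaxed molecules of the two sides at ωB97X-D/6-311+G(d,p)//B3LYP-D3(BJ)/def2-SVP in the gas phase.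

How far does each barrier stand from the one at the geometry's own level? Take the basis set change again at the start: going from B3LYP-D3(BJ)/def2-SVP to B3LYP-D3(BJ)/def2-TZVP//B3LYP-D3(BJ)/def2-SVP, in electronic energy in the gas phase, raises the barrier, counted from the separated molecules, by 6.3 kcal/mol. For the second functional, going from B3LYP-D3(BJ)/def2-SVP to M06-2X/def2-TZVP//B3LYP-D3(BJ)/def2-SVP, in electronic energy in the gas phase, raises the barrier, counted from the separated molecules, by 11.2 kcal/mol. For the third functional, going from B3LYP-D3(BJ)/def2-SVP to ωB97X-D/6-311+G(d,p)//B3LYP-D3(BJ)/def2-SVP, in electronic energy in the gas phase, raises the barrier, counted from the separated molecules, by 7.2 kcal/mol.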